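`[CH:9]#[N+:2][NH-:5].COC(OC)[CH:7]=[C:1](C)C>>COC(OC)[C@H:7]1[CH:9]=[N:2][NH:5][C:1]1(C)C`

`[CH:9]#[N+:2][NH-:5].C[C:1](C)=[CH:7]C1CCCC1>>C[C:1]1(C)[NH:5][N:2]=[CH:9][C@@H:7]1C1CCCC1`

Each of the two reactions drawn here, read from left to right, is a 1,3-dipolar cycloaddition of a nitrile imine to an alkene.

Same in both: the nitrile imine `[CH:9]#[N+:2][NH-:5]`, a chain of three atoms, C9, N2 and N5, with one hydrogen on each end, a formal plus charge on N2 and a formal minus charge on N5. Also the same in both: the alkene, where C1 carries two methyl groups and C7 carries one hydrogen. In the dimethoxymethyl member and the cyclopentyl member alike, two bonds form: C9-C7 and N5-C1. No bond is drawn as breaking outright. C7-C1 drops to a single bond, and C9-N2 is drawn triple on the left and double on the right. The one changed group sits on C7, an atom that gains a bond. In the dimethoxymethyl member, that group is an acetal carbon carrying one hydrogen and two methoxy groups. In the cyclopentyl member, it is a saturated ring of five carbons, attached through one ring carbon. Neither group gains or loses a bond as drawn. Each product is a ring of five atoms, running C7, C9, N2, N5, C1, with N5 keeping its hydrogen. C7 is a stereocentre in each product.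

At 1.0 kcal/mol or less a gap counts as too close to call; each structure is the one optimised at B3LYP-D3(BJ)/def2-SVP, whatever the level of its energy; all barriers here are electronic energies in the gas phase; either member's barrier starts from the separated molecules.

At M06-2X/def2-TZVP, the dimethoxymethyl member has a barrier of 9.2 kcal/mol and the cyclopentyl member one of 11.7 kcal/mol; between the two lies a gap of 2.5 kcal/mol, the dimethoxymethyl member being the lower.

At ωB97M-V/def2-TZVP the barrier is 7.7 kcal/mol for the dimethoxymethyl member and 10.3 kcal/mol for the cyclopentyl member; the gap is 2.6 kcal/mol, and the lower barrier is the dimethoxymethyl member's.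

From M06-2X/def2-TZVP to ωB97M-V/def2-TZVP the dimethoxymethyl member's barrier moves by -1.5 kcal/mol and the cyclopentyl member's by -1.4 kcal/mol; with its sign, as the cyclopentyl member's barrier less the dimethoxymethyl member's, the gap reads +2.5 kcal/mol and then +2.6 kcal/mol: a move of 0.1 kcal/mol.

Across 113 counted pairs of 141 reactions in this class, barriers move by 1.5 kcal/mol in the median, gaps by 0.2 kcal/mol, each taken without its sign; in eight of ten pairs the gap moves by 0.3 kcal/mol at most; of the 80 pairs whose gap is called at M06-2X/def2-TZVP, the order at ωB97M-V/def2-TZVP is the same in 79, the reverse in none and too close to call in 1; this pair is one of those counted.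

For a further pair of this class, the gap at M06-2X/def2-TZVP carries over to ωB97M-V/def2-TZVP as it is, within 0.3 kcal/mol in eight cases of ten; the barriers themselves move at least twice as far: 1.5 kcal/mol in the median against 0.2 kcal/mol; the 0.3 kcal/mol comes from the spread of the gaps' moves and says nothing of the error of either level.

Worked on this pair: a move of 0.1 kcal/mol, within the allowance of 0.3 kcal/mol; the pair's order holds: the dimethoxymethyl member has the lower barrier at M06-2X/def2-TZVP and at ωB97M-V/def2-TZVP.

How often such an estimate holds was counted on some computed cases of the class; for further cases it may hold less often.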